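Put yourself in the forecaster's seat, with only `F[C@H:5]([CH2:4][CH:9]=[CH2:8])[CH:1]=[CH2:6]>>F/[CH:5]=[CH:1]\[CH2:6][CH2:8][CH:9]=[CH2:4]` in front of you. The forecaster thought at once of a shift around a ring of six carbons in a diene. What do the drawn structures demand? C4-C5 breaks. C8-C6 forms. C5-C1 rises to a double bond and C9-C4 rises to a double bond, while C1-C6 drops to a single bond and C8-C9 drops to a single bond. The fluorine stays on C5 throughout. The six reacting atoms close a ring at the transition state, and the arrangement asked about is the boat.

How high should the climb be? The forecaster reasoned that the boat sets the two three-carbon pieces eclipsed over one another, and it reasoned that the middle carbons, which do not bond to each other, would interact unfavourably. It therefore expected a barrier above that of a chair alternative.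

What about the two partial bonds? The forecaster argued that a fluorine on a saturated carbon should weaken the neighbouring carbon-carbon bond (probably a mistake, as fluorine tends to leave such a bond as strong or stronger) and should be comfortable on the alkene carbon of the product. Cleavage was thus expected to be easier, so the breaking bond should be stretched further than the forming bond is contracted. The forecaster held that both partial bonds would be long in a boat, and it guessed the breaking one to be the longer of the two.

And where along the path should the saddle point lie? The forecaster judged that the two sides should be close in energy, so it expected a central transition state.

Now to the calculation. It locates a saddle point with a single imaginary frequency of 525i cm-1, and its geometry shows lengths of 2.25 Å for C8-C6 and 2.20 Å for C4-C5 at the transition state. A word on terms is needed next: by bond order is meant the Wiberg bond order in the IAO basis, by charge the IAO charge, at B3LYP-D3(BJ)/def2-SVP. The calculation gives C8-C6 with a bond order of 0.38 at the transition state and C4-C5 with a bond order of 0.39. On how far the change has gone, the two forming and breaking bonds have made 49% of their change in bond order on average.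

You now need an energy, and with it a convention: unless something else is named, an energy here is an electronic energy at ωB97M-V/def2-TZVP on geometries from B3LYP-D3(BJ)/def2-SVP in the gas phase, and a barrier is counted from the reactant at its lowest located minimum. For the climb the calculation gives a 48.2 kcal/mol barrier in electronic energy above the reactant at its lowest located minimum at ωB97M-V/def2-TZVP//B3LYP-D3(BJ)/def2-SVP in the gas phase. Between the two sides it gives a reaction energy of 0.7 kcal/mol in electronic energy between the separate, relaxed molecules of the two sides at ωB97M-V/def2-TZVP//B3LYP-D3(BJ)/def2-SVP in the gas phase.

Take the guesses one at a time. On the height of the climb, the blind forecast of 40.0 kcal/mol for the barrier in electronic energy above the reactant at its lowest located minimum at ωB97M-V/def2-TZVP//B3LYP-D3(BJ)/def2-SVP in the gas phase came out 8.2 kcal/mol too low. On one partial bond, the blind forecast of 2.05 Å for C8-C6 at the transition state came out 0.20 Å too short. On the other partial bond, the forecast of 2.15 Å for C4-C5 came out 0.05 Å too short, which counts as a hit. On the place of the saddle point, the blind forecast that the transition state would be central holds: this is a central transition state.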